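The starting molecule carries a five-membered dioxolane ring on one end of a trans carbon-carbon double bond, and the other alkene carbon bears a methylene group bound through oxygen to a cyanate group. The product is an allylic isocyanate with a terminal vinyl group: `C1COC(/[CH:9]=[CH:3]/[CH2:4][O:7][C:1]#[N:5])O1>>C1COC([C@@H:9]([N:5]=[C:1]=[O:7])[CH:3]=[CH2:4])O1`. As drawn, N5-C9 forms and O7-C4 breaks, the reacting atoms lying in a ring of six atoms at the transition state.

Atom by atom, the IAO charge, at B3LYP-D3(BJ)/def2-SVP, in e at the reactant end of the path, then at the transition state, then at the product end: N5 -0.33, -0.43, -0.32; C1 0.31, 0.36, 0.50; O7 -0.29, -0.38, -0.36; C4 -0.04, -0.10, -0.28; C3 -0.17, -0.17, -0.14; C9 -0.13, -0.02, 0.00. C9 is the alkene carbon attached directly to the dioxolane ring, the carbon that receives the nitrogen of the cyanate group, and the largest shift toward positive charge among the labelled atoms on the way to the transition state is C9's: 0.11 e.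

Once more in the order reactant end of the path, transition state, product end, the bonds that change have these Wiberg orders (IAO basis, at B3LYP-D3(BJ)/def2-SVP): N5-C9 0.00, 0.17, 0.96; O7-C4 0.84, 0.33, 0.00; C1-O7 1.19, 1.53, 1.87; C4-C3 1.04, 1.42, 1.97; N5-C1 2.73, 2.38, 1.99; C3-C9 1.90, 1.53, 1.00. O7-C4 is the link between the cyanate oxygen and the allylic methylene carbon, N5-C9 the contact between the terminal nitrogen and the alkene carbon at the dioxolane end; among the bonds that form or break the one furthest along at the transition state is O7-C4, which breaks, at 61% of its change in bond order; the one least far along is N5-C9, which forms, at 18%. A synchronicity of 1 would mean that the bonds that form or break (N5-C9 and O7-C4) have all gone through the same share of their change in bond order at the transition state; it is 0.46, and the bonds that only change their order are not counted in it. At C9 two of the changing bonds end, the alkene bond C3-C9 and the bond to nitrogen. The Wiberg orders of an atom's own changing bonds, summed at the reactant end of the path, then at the transition state, then at the product end: C9 (N5-C9 and C3-C9): 1.90, 1.70, 1.96, with its lowest value at the transition state. For the passage of the cyanate group from the methylene carbon to the carbon beside the dioxolane ring, the calculation gives a 19.0 kcal/mol barrier in electronic energy above the reactant at its lowest located minimum at ωB97M-V/def2-TZVP//B3LYP-D3(BJ)/def2-SVP in the gas phase.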